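What can I read from the structures of this step, and how do I treat its barrier? Begin with the groups on the reacting atoms in `CC(=O)[C@@H:4]1[C:6](=O)[O:1][C:3]1=C(C)C>>CC(=O)[CH:4]=[C:3]=C(C)C.O=[C:6]=[O:1]`. The step drawn here, read from left to right, is a loss of carbon dioxide from a 4-alkylidene beta-lactone to an allene. The reactant, `CC(=O)[C@@H:4]1[C:6](=O)[O:1][C:3]1=C(C)C`, holds a four-membered ring. Its members, in order, are C4, C6, O1 and C3. C4 is a stereocentre that bears one hydrogen and an acetyl group, whose carbonyl stands outside the ring. C6 is the ring's carbonyl carbon, with a double bond to an oxygen outside the ring and single bonds to C4 and O1. O1 is the ring oxygen, and it links C6 to C3. C3 carries no hydrogen, and it bears a double bond outside the ring to a carbon with two methyl groups. Two bonds break in this step: C4-C6 and O1-C3. C4-C3 rises to a double bond, and C6-O1 rises to a double bond. The products are the allene `CC(=O)[CH:4]=[C:3]=C(C)C`, whose C3 now bears two double bonds, and `O=[C:6]=[O:1]`, whose C6 bears two double bonds. Both barriers count from the reactant at its lowest located minimum, at B3LYP-D3(BJ)/def2-SVP, with geometries and harmonic frequencies of that level, as an ideal gas at 298.15 K and 1 atm; in this class one molecule passes through the saddle point. Three terms lead from the electronic barrier to the free energy of activation: zero-point energy, thermal enthalpy, and minus the temperature times the entropy, each as a change. -3.4 kcal/mol: that is the correction of this step, whose barrier is 40.4 kcal/mol in electronic energy and 37.0 kcal/mol in free energy. -1.2 kcal/mol is the entropy term by itself: translation and nearly all rotation of the single molecule carry through to the saddle point unchanged. Over 60 counted steps of the class: a median correction of -3.9 kcal/mol, -4.5 kcal/mol to -3.1 kcal/mol for four in five; this step's correction lies inside that range. With 3.9 kcal/mol taken off, the electronic barrier met the barrier in free energy within 0.8 kcal/mol in at least four of five counted steps; the same serves for a further step of the class. Here: 36.5 kcal/mol with the median correction, 37.0 kcal/mol by the calculation: 0.5 kcal/mol apart, inside the margin.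

How often such an estimate holds was counted on some computed cases of the class; for further cases it may hold less often.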